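A: Let us read `C[N:7]([C:1](N)=O)[CH2:5][CH:8](O)[OH:3]` as drawn. N7 carries a methyl group, the carbonyl carbon C1 and the methylene carbon C5. C1 also bears an amino group and its oxygen. C5 is bonded to C8, and C8 carries two hydroxyl groups, one of them O3 with H3.

B: And the products?

A: Three molecules: `[O:3]=[CH:8]O`, `[CH2:5]=[N:7]C` and `N[CH:1]=O`. Four bonds are made or lost between the two pictures. C1-H3 forms. O3-H3 breaks, C8-C5 breaks and N7-C1 breaks. In the drawings C8-O3 rises to a double bond, and C5-N7 rises to a double bond.

B: Count the ring for me.

A: C1, H3, O3, C8, C5, N7: the reacting atoms form a ring of six atoms.

B: What would one guess from the structures alone?

A: A forecaster who saw no numbers expected an expensive step. The forecaster reasoned that a carbonyl carbon should be a poor acceptor for a hydrogen coming from oxygen. It reasoned that the neighbours of C1 would do little for the new bond to hydrogen, and that the second hydroxyl group on C8 would help only by feeding the forming carbonyl. Its guessed barrier was therefore expected to stand above ordinary values for related hydrogen-transfer fragmentations.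

B: And the hydrogen itself?

A: The forecaster pictured H3 between O3 and C1. It reasoned that the oxygen should let go readily once the carbonyl at C8 begins to form, and that the new bond to C1 would be weak. It expected O3-H3 to be clearly stretched and C1-H3 to be still long, so that O3-H3 should be the further along of the two.

B: How do the distances stand at the saddle point?

A: The calculation gives lengths of 1.30 Å for C1-H3 and 1.37 Å for O3-H3 and 2.26 Å for C8-C5 and 1.54 Å for N7-C1 at the transition state. For the forming bond, the forecast of 1.45 Å for C1-H3 came out 0.15 Å too long, which counts as a hit. For the breaking bond to hydrogen, the forecast of 1.25 Å for O3-H3 came out 0.12 Å too short, which counts as a hit.

B: Distances alone do not tell how far each bond has changed. What is your yardstick?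

A: A word on terms: by bond order is meant the Wiberg bond order in the IAO basis, by charge the IAO charge, at B3LYP-D3(BJ)/def2-SVP on the data set's geometries. On the hydrogen transfer the calculation finds that C1-H3 has made 51% of its change in bond order at the transition state, and O3-H3 has made 58% of its change in bond order. On this pair: the blind forecast that O3-H3 would be further along than C1-H3 at the transition state has these numbers leaning in its favour: they put O3-H3 ahead, though not by enough on every measure for a firm call.

B: What about the two bonds of the skeleton?

A: There the calculation finds that C8-C5 has made 66% of its change in bond order at the transition state, and N7-C1 has made 31% of its change in bond order. On this pair: C8-C5 is further along than N7-C1 at the transition state, and the bond order of N7-C1 at the transition state, 0.81, is larger than that of C8-C5, 0.33.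

B: Do the two bonds drawn double in the products show it already?

A: The calculation gives C8-O3 with a bond order of 1.48 at the transition state and C5-N7 with a bond order of 1.42.

B: Where does the saddle point stand between the two sides overall?

A: By the calculation, on average the four forming and breaking bonds stand at 52% of their change in bond order, and the transition state is central.

B: Now the energies. State the convention.

A: Here energies are given in electronic energy at B3LYP-D3/TZVP in the gas phase, unless something else is named, and a barrier is counted from the reactant as the data set optimised it on its own. The energies are the RGD1 data set's own, at B3LYP-D3/TZVP; the set assigned the saddle point to this reaction with a trained classifier and reports no path followed from it at a DFT level; bond orders and charges are ours, at B3LYP-D3(BJ)/def2-SVP on the data set's geometries. The calculation gives an 89.1 kcal/mol barrier in electronic energy at B3LYP-D3/TZVP in the gas phase (above the reactant as the data set optimised it on its own).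

B: And against the guess?

A: Plainly, the blind forecast of 52.0 kcal/mol for the barrier in electronic energy at B3LYP-D3/TZVP in the gas phase (above the reactant as the data set optimised it on its own) came out 37.1 kcal/mol too low.

B: How do the two sides compare?

A: The calculation gives a reaction energy of 36.3 kcal/mol in electronic energy at B3LYP-D3/TZVP in the gas phase (between the molecules of the two sides, each as the data set optimised it on its own).

B: Which leaves the back reaction.

A: For it the calculation gives a reverse barrier of 52.8 kcal/mol in electronic energy at B3LYP-D3/TZVP in the gas phase (above the separate products, each as the data set optimised it on its own).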